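In `C#[C:8][O:2]C(C)(C)C` the oxygen O2 carries a tert-butyl group on one side and the alkyne carbon C8 on the other; C8 is the inner carbon of a terminal triple bond. The partner `[O:5]=[CH2:6]` is a carbonyl group whose carbon C6 bears two hydrogens and nothing else. The product `C#[C:8][O:5][CH2:6][O:2]C(C)(C)C` holds the C6 methylene unit between the two oxygens, which fixes the bookkeeping. C6-O2 forms and O5-C8 forms. O2-C8 breaks, and C6-O5 drops to a single bond. The carbonyl unit is thus inserted into the bond between the ether oxygen and the alkyne carbon. At the saddle point the reacting atoms O2, C6, O5 and C8 form a ring of four atoms. The saddle point and the minima on both sides were optimised at B3LYP-D3(BJ)/def2-SVP; every other level is evaluated on those geometries. How high is the climb to this four-membered arrangement, and how does its value depend on the level that is named with it? A convention comes before any energy: what follows is electronic energy at B3LYP-D3(BJ)/def2-SVP in the gas phase wherever nothing else is named, with each barrier counted from the separated molecules. For the geometry's own level the calculation finds a barrier of 52.7 kcal/mol in electronic energy above the separated molecules at B3LYP-D3(BJ)/def2-SVP in the gas phase. What does the same level yield once its dispersion term is left out? On the same geometries the result is a barrier of 57.5 kcal/mol in electronic energy above the separated molecules at B3LYP/def2-SVP//B3LYP-D3(BJ)/def2-SVP in the gas phase. Put as a difference, at B3LYP-D3(BJ)/def2-SVP, in electronic energy, the D3(BJ) dispersion term lowers the barrier, counted from the separated molecules, by 4.8 kcal/mol. Next come the two levels with the triple-zeta basis set. One of them yields a barrier of 55.6 kcal/mol in electronic energy above the separated molecules at M06-2X/def2-TZVP//B3LYP-D3(BJ)/def2-SVP in the gas phase. Against the starting value, in electronic energy in the gas phase, the change from B3LYP-D3(BJ)/def2-SVP to M06-2X/def2-TZVP//B3LYP-D3(BJ)/def2-SVP raises the barrier, counted from the separated molecules, by 2.8 kcal/mol. The remaining level, again on the same geometries, comes out with a barrier of 54.8 kcal/mol in electronic energy above the separated molecules at ωB97M-V/def2-TZVP//B3LYP-D3(BJ)/def2-SVP in the gas phase. For this pair of levels, in electronic energy in the gas phase, the change from B3LYP-D3(BJ)/def2-SVP to ωB97M-V/def2-TZVP//B3LYP-D3(BJ)/def2-SVP raises the barrier, counted from the separated molecules, by 2.1 kcal/mol.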